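`C/[N+:5]([O-:3])=[CH:8]/c1ccc(Cl)cc1.[CH:9]#[CH:6]>>C[N:5]1[O:3][CH:6]=[CH:9][C@@H:8]1c1ccc(Cl)cc1`

`C/[CH:8]=[N+:5](/C)[O-:3].[CH:9]#[CH:6]>>C[C@@H:8]1[N:5](C)[O:3][CH:6]=[CH:9]1`

Each of the two reactions drawn here, read from left to right, is a 1,3-dipolar cycloaddition of a nitrone to an alkyne.

The single change between the two structures is the group on C8: a 4-chlorophenyl group in the 4-chlorophenyl member, a methyl group in the methyl member. C8 is itself a reacting atom that gains a bond, and the varied group sits directly on it. The chlorine of the 4-chlorophenyl group stands on the ring carbon opposite the point of attachment to C8. Every other atom is common to both members. Each nitrone has a double bond C8-N5 and one hydrogen on C8; N5 carries a positive formal charge and a methyl group, and O3, bonded to N5, carries a negative formal charge. The partner in both is ethyne, with a triple bond C9-C6 and one hydrogen on each carbon. Two bonds form: C8-C9 joins the carbon end of the nitrone to one alkyne carbon, and O3-C6 joins the oxygen to the other. C8-N5 drops to a single bond, and C9-C6 drops to a double bond. No bond breaks as drawn. Each product is a neutral five-membered ring running N5, O3, C6, C9, C8, with its double bond between C6 and C9. N5 keeps its methyl group, and C8, now a stereocentre, carries one hydrogen and the varied group.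

The kind of energy and the medium stay the same throughout: electronic energy, in the gas phase; no structure is optimised anew for either level: the geometries are those of B3LYP-D3(BJ)/def2-SVP; either member's barrier starts from the separated molecules; which barrier is the lower is said only for gaps over 1.0 kcal/mol. At B3LYP-D3(BJ)/def2-SVP one finds a barrier of 11.7 kcal/mol for the 4-chlorophenyl member and of 9.6 kcal/mol for the methyl member; the methyl member's is the lower by 2.1 kcal/mol. At B3LYP-D3(BJ)/def2-TZVP, the 4-chlorophenyl member has a barrier of 16.2 kcal/mol and the methyl member one of 14.1 kcal/mol, a gap of 2.1 kcal/mol with the methyl member as the lower. The change from B3LYP-D3(BJ)/def2-SVP to B3LYP-D3(BJ)/def2-TZVP moves the 4-chlorophenyl member's barrier by +4.5 kcal/mol and the methyl member's by +4.5 kcal/mol: taken as the methyl member's barrier less the 4-chlorophenyl member's, the gap is -2.1 kcal/mol before the change and after, the same to the tenth. Taking the counted pairs of the class together, 334 pairs of 339 reactions, the same change of level moves a barrier by 4.8 kcal/mol in the median and a pair's gap by 0.4 kcal/mol, sizes without sign; eight of ten gaps move by 0.9 kcal/mol or less; of the 224 pairs whose gap is called at B3LYP-D3(BJ)/def2-SVP, the order at B3LYP-D3(BJ)/def2-TZVP is the same in 201, the reverse in none and too close to call in 23; this pair is one of those counted. Where a further pair of the class comes in, the gap at B3LYP-D3(BJ)/def2-TZVP is usually found within 0.9 kcal/mol of the gap at B3LYP-D3(BJ)/def2-SVP; the barriers themselves move at least twice as far: 4.8 kcal/mol in the median against 0.4 kcal/mol; the 0.9 kcal/mol comes from the spread of the gaps' moves and says nothing of the error of either level. Here the gap moves by 0.0 kcal/mol, which is within the allowance of 0.9 kcal/mol; the methyl member has the lower barrier at B3LYP-D3(BJ)/def2-SVP and at B3LYP-D3(BJ)/def2-TZVP alike: the order holds.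

How often such an estimate holds was counted on some computed cases of the class; for further cases it may hold less often.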